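What happens to the atoms in this step: `[H]/N=C\[C:5](=[CH2:2])[CH2:1][CH:6](C)[NH2:8]>>[H]/[N:8]=[CH:6]\C.[H]/N=C\[C:5]([CH3:2])=[CH2:1]`?

The ring in which the bonds change holds six atoms at the saddle point: H8, C2, C5, C1, C6 and N8. The steps classed with this one are steps that start from one molecule, taken from two public data sets and computed anew; they share one pattern of bonds with it: a carbon-hydrogen bond forms, a carbon-carbon bond breaks, a hydrogen-nitrogen bond breaks, a carbon-carbon single bond becomes a double bond, a carbon-nitrogen single bond becomes a double bond and a carbon-carbon double bond becomes a single bond. In the steps of one class the same bonds change and the same ones share an atom; the members have at most 10 non-hydrogen atoms.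

The starting molecule is an open chain with an imine group at one end and a primary amino group on C6. C5 carries that imine group, the methylene end C2 joined to it by a double bond, and the methylene carbon C1. C1 is bonded to C6, which bears a methyl group, one hydrogen and the amino nitrogen N8. H8 is one of the two hydrogens on N8. N8-H8 breaks and C2-H8 forms. C6-C1 breaks, and the chain parts into two molecules. C6-N8 rises to a double bond, C1-C5 rises to a double bond, and C5-C2 drops to a single bond. One product is a small imine, in which C6 bears the methyl group and one hydrogen, and N8 bears one hydrogen. In the other product, C5 bears a methyl group, C2, and a methylene end, C1, beside the imine group.

One level throughout, B3LYP-D3(BJ)/def2-SVP, gas phase, geometries and harmonic frequencies included; in this class one molecule passes through the saddle point; each barrier is taken from the minimum at the reactant end of the path. The energy that vibrations keep at absolute zero, the zero-point energy, differs between starting point and saddle point: that difference is added to the electronic barrier. -5.2 kcal/mol: that is the correction of this step, whose barrier is 45.1 kcal/mol in electronic energy and 39.9 kcal/mol with zero-point energy. -4.6 kcal/mol is the median correction over 44 of the class's steps, and -5.4 kcal/mol to -3.5 kcal/mol holds four in five of them; the step told here lies inside that range. With 4.6 kcal/mol taken off, the electronic barrier met the barrier with zero-point energy within 1.1 kcal/mol in at least four of five counted steps; the same serves for a further step of the class. Tried on this step: 45.1 kcal/mol with 4.6 kcal/mol taken off comes to 40.5 kcal/mol; the calculation gives 39.9 kcal/mol: 0.6 kcal/mol off, inside the margin.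

How often such an estimate holds was counted on some computed cases of the class; for further cases it may hold less often.

On the same geometries the more reliable ωB97M-V/def2-TZVP gives this step an electronic barrier of 52.8 kcal/mol.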